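`CC[N:2]=[N+:7]=[N-:4].C[C:6](C)=[CH2:9]`

Two sigma bonds have to be made in this reaction, N2-C6 and N4-C9, and none is broken outright. The azide `CC[N:2]=[N+:7]=[N-:4]` carries an ethyl group on N2, a formally positive central nitrogen N7 and a formally negative terminal nitrogen N4. The alkene `C[C:6](C)=[CH2:9]` has a carbon C6 that bears two methyl groups and an unsubstituted methylene end C9. In the product `CC[N:2]1[N:7]=[N:4][CH2:9][C:6]1(C)C` the substituted nitrogen is joined to the substituted carbon, and the terminal nitrogen is joined to the methylene carbon. N2, N7, N4, C9 and C6 then make up a ring of five atoms as drawn. Within that ring C6-C9 drops to a single bond and N2-N7 drops to a single bond, while a double bond remains drawn between N7 and N4.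

The drawn structures leave several things open. How high does the energy get on the way from the two partners to the ring? Where on the path does the top lie? How long are the two new bonds there, and how much bond order do they carry? Do the bond changes come in one stage or in several?

Two conventions are needed for the answers. For the energies, barriers are counted from the complex of the two partners; unless something else is named they are given in electronic energy, in the gas phase, at B3LYP-D3(BJ)/def2-SVP. For the bonding, the charges are IAO charges and the bond orders are of Wiberg's kind, in the IAO basis.

The path is followed from the reactant end. The place to look is the pair of contacts between the ends of the azide and the two alkene carbons, and the calculation finds that at 42% of the stretch of the path in which the bonds change the electronic energy at B3LYP-D3(BJ)/def2-SVP in the gas phase is 19.8 kcal/mol above the complex of the two partners, with N2-C6 at 2.20 Å (bond order 0.28), N4-C9 at 2.12 Å (0.38). As to the place of the saddle point, the transition state comes at 42% of the stretch of the path in which the bonds change. At the saddle point the reacting atoms form a ring of five atoms. As to its character, judged by how far the bond changes have come, the transition state is early. The reaction has a barrier in electronic energy above the complex of the two partners at B3LYP-D3(BJ)/def2-SVP in the gas phase that comes to 19.8 kcal/mol. A single-point energy on the same geometry yields a barrier in electronic energy above the complex of the two partners at ωB97M-V/def2-TZVP//B3LYP-D3(BJ)/def2-SVP in the gas phase that comes to 25.2 kcal/mol.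

Beyond the summit the question is when each contact acquires the character of a bond. For the bond at the substituted carbon, N2-C6 reaches half of its change at 59% of the stretch of the path in which the bonds change. For the bond at the methylene end, N4-C9 reaches half of its change at 51% of that stretch. On the number of stages, along the path the bonds change in one stage.

What remains to inspect is the descent toward the ring, again through the two lengths, their bond orders and the energy relative to the complex. On this side of the profile, at 75% of the stretch of the path in which the bonds change the electronic energy at B3LYP-D3(BJ)/def2-SVP in the gas phase is 6.8 kcal/mol above the complex of the two partners, with N2-C6 at 1.90 Å (bond order 0.64), N4-C9 at 1.73 Å (0.81).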